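`COc1ccc(C[S@H+:6][Si-:1](C)C)cc1>>COc1ccc(C[S:6][SiH:1](C)C)cc1`

`COc1ccccc1C[S@@H+:6][Si-:1](C)C>>COc1ccccc1C[S:6][SiH:1](C)C`

Each of the two reactions drawn here, read from left to right, is a shift of a hydrogen from sulfur to silicon in the Lewis adduct of a silylene with a single thiol molecule, the second half of the insertion into the S-H bond, computed in the gas phase.

The one change between the two structures is where the methoxy group sits on the benzene ring. The 4-methoxyphenyl member carries it para to the ring carbon that bears the methylene group, and the 2-methoxyphenyl member carries it ortho to that carbon. Everything else is drawn alike. Each reactant is a benzyl thiol whose sulfur, S6, is bound to Si1, the silicon of a dimethylsilylene. S6 bears H6, the methylene carbon and Si1, and it has a formal positive charge. Si1 bears two methyl groups and S6, and it has a formal negative charge. In both members, the S6-H6 bond breaks and the Si1-H6 bond forms in the same step. The Si1-S6 link is drawn as a single bond on both sides of the arrow. The methoxy group stands on neither reacting atom, nor on an atom next to one. The methylene carbon and the ring lie between it and S6, in both members. Each product is a neutral molecule: S6 carries the benzyl group and Si1, while Si1 carries two methyl groups, the former H6 and S6.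

One set of geometries, from the gas phase, serves both media; for either member a barrier is the height above the reactant at its lowest located minimum; electronic energy and the level B3LYP-D3(BJ)/def2-SVP apply to every barrier here; gaps of 1.0 kcal/mol or less are left uncalled.

For the 4-methoxyphenyl member the barrier in the gas phase is 12.5 kcal/mol, for the 2-methoxyphenyl member it is 11.0 kcal/mol: the 2-methoxyphenyl member has the lower barrier, by 1.5 kcal/mol.

In a conductor-like polarizable continuum model of acetonitrile the barrier is 15.3 kcal/mol for the 4-methoxyphenyl member and 13.7 kcal/mol for the 2-methoxyphenyl member: the 2-methoxyphenyl member has the lower barrier, by 1.6 kcal/mol.

From the gas phase to the conductor-like model of acetonitrile the 4-methoxyphenyl member's barrier moves by +2.8 kcal/mol and the 2-methoxyphenyl member's by +2.7 kcal/mol; the gap between the two, counted as the 2-methoxyphenyl member's barrier less the 4-methoxyphenyl member's, changes from -1.5 kcal/mol to -1.6 kcal/mol, by 0.1 kcal/mol.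

Taking the counted pairs of the class together, 123 pairs of 117 reactions, by size, the median move is 4.0 kcal/mol for a barrier and 0.5 kcal/mol for a gap, and eight gaps of ten move by 0.9 kcal/mol or less; the order that is called in the gas phase, in 50 pairs, stands in the conductor-like model of acetonitrile in 31, is turned round in none and is too close to call in 19; this pair is one of those counted.

As for a further pair of this class, carry the gap over from the gas phase to the conductor-like model of acetonitrile unchanged and allow 0.9 kcal/mol, which covers eight cases of ten; the barriers themselves move at least twice as far: 4.0 kcal/mol in the median against 0.5 kcal/mol; what is counted is what the change of medium does to a pair's gap, not the error of the continuum model.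

Here the gap moves by 0.1 kcal/mol, which is within the allowance of 0.9 kcal/mol; the order of the two holds, with the 2-methoxyphenyl member the lower in the gas phase as in the conductor-like model of acetonitrile.

How often such an estimate holds was counted on some computed cases of the class; for further cases it may hold less often.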